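Student: In `C[C:2]#[N+:4][CH2-:9].C[C:7](C(F)(F)F)=[CH2:5]>>C[C:2]1=[N:4][CH2:9][CH2:5][C@:7]1(C)C(F)(F)F`, what changes between the two sides, and what margin do I keep on a number for a further step of this kind?

Tutor: Two bonds have to be made, C2-C7 and C9-C5, and C7-C5 drops to a single bond. The step drawn here, read from left to right, is a 1,3-dipolar cycloaddition of a nitrile ylide to an alkene. Start on the left side. In the ylide `[CH2-:9][N+:4]#[C:2]C`, C2 carries a methyl group and is triple-bonded to N4. N4 bears the formal positive charge and is singly bonded to C9, a methylene carbon with the formal negative charge. The alkene `[CH2:5]=[C:7](C)C(F)(F)F` has a terminal methylene carbon, C5, double-bonded to C7, and C7 carries a methyl group and a trifluoromethyl group. On the right side stands one neutral molecule, `C[C:2]1=[N:4][CH2:9][CH2:5][C@:7]1(C)C(F)(F)F`, a five-membered ring of C2, N4, C9, C5 and C7. The triple bond of the ylide appears there as a double bond between the same carbon and nitrogen. C9 and C5 are now ring methylene carbons, each with two hydrogens. C7 holds four different groups, the methyl group, the trifluoromethyl group, C2 and C5, and its configuration is drawn as one definite hand.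

The comparison is of electronic energies in the gas phase; the geometries come from B3LYP-D3(BJ)/def2-SVP and stay the same at both levels; a reaction energy is the difference between the separate, relaxed molecules of the two sides. At B3LYP/def2-SVP this step's reaction energy is -64.7 kcal/mol; at B3LYP-D3(BJ)/def2-SVP it is -72.9 kcal/mol, a shift of -8.2 kcal/mol. Among the 262 steps counted for this class, the same change of level shifts the reaction energy by -7.4 kcal/mol in the median, by -9.0 kcal/mol to -6.1 kcal/mol in eight of ten; this step is among those counted and lies inside that span. Given a further step of the class, the reaction energy at B3LYP-D3(BJ)/def2-SVP is estimated as the one at B3LYP/def2-SVP less 7.4 kcal/mol; 1.6 kcal/mol is the margin, as far as that span reaches from the median; the margin tells how well the one level can stand in for the other in this class, not how accurate either is. On this step: -64.7 kcal/mol less 7.4 kcal/mol gives -72.1 kcal/mol; the value computed at B3LYP-D3(BJ)/def2-SVP is -72.9 kcal/mol, 0.8 kcal/mol away, inside the margin.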